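Start with the drawing: `CC[C:3](C)=[N+:1]=[N-:6].CC(C)C[C:9]#[CH:8]>>CC[C@@:3]1(C)[N:1]=[N:6][CH:8]=[C:9]1CC(C)C`. C3 carries a methyl group and an ethyl group and is joined by a double bond to N1, and N6 sits at the end of that chain of three atoms. On the other molecule, C9 carries an isobutyl group, and C8, at the end of the triple bond, carries only a hydrogen. N6 and C8 have no carbon groups of their own, while C3 and C9 each have one or two.

The step drawn here, read from left to right, is a 1,3-dipolar cycloaddition of a diazo compound to an alkyne. Partner A is `CC[C:3](C)=[N+:1]=[N-:6]`, which bears N1, C3 and N6, and partner B is `[CH:8]#[C:9]CC(C)C`, which bears C8 and C9.

Two bonds form, C3-C9 and N6-C8. The product is a ring of five atoms: C3, N1, N6, C8 and C9. C3-N1 drops to a single bond and C9-C8 drops to a double bond, and C3 ends up as a ring carbon that still carries its methyl and ethyl groups.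

The forecaster reasoned that the alkyl groups on C3 and C9 should push these two carbons apart. The nitrogen end should approach freely, with nothing on N6 or C8 in the way. The forecaster concluded that N6-C8 would be the further developed bond at the transition state and that C3-C9 would stay long. The forecaster thought that a dialkyl diazo compound and a plain alkyl alkyne should make only a moderate orbital match. It reasoned that joining the two substituted carbons and losing freedom in the cyclic transition state should add to the barrier.

Now the saddle point, where the reacting atoms form a ring of five atoms. The optimised structure has C3-C9 at 2.31 Å and N6-C8 at 2.28 Å at the transition state. The forecast of 2.38 Å for C3-C9 is 0.07 Å longer than the calculated value and counts as a hit. The forecast of 2.22 Å for N6-C8 is 0.06 Å shorter than the calculated value and counts as a hit. The closed ring has a C3-C9 distance of 1.51 Å at the product end of the path and an N6-C8 distance of 1.43 Å.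

To put a figure on the bonds, the bond orders are of Wiberg's kind, in the IAO basis and the charges are IAO charges, at B3LYP-D3(BJ)/def2-SVP. On that footing, the bond order of C3-C9 at the transition state, 0.27, and that of N6-C8, 0.27, are about the same. The bonds of the two partners themselves stand at C3-N1 with a bond order of 1.29 at the transition state, C9-C8 with a bond order of 2.56 and N1-N6 with a bond order of 2.26. Measured against the whole change, C3-C9 has made 27% of its change in bond order, and N6-C8 has made 24% of its change in bond order. The blind forecast that N6-C8 would be further along than C3-C9 at the transition state stays open: the calculation does not settle it. For the saddle point as a whole, the two forming bonds have made 26% of their change in bond order on average at the transition state, and the transition state is early. Along the path the bonds change in one stage.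

What does the step cost? The setting, unless another is named: free energy (harmonic, 1 M), ωB97M-V/def2-TZVP//B3LYP-D3(BJ)/def2-SVP, the gas phase, with a barrier measured from the complex of the two partners. The calculation gives a barrier of 20.1 kcal/mol at ωB97M-V/def2-TZVP//B3LYP-D3(BJ)/def2-SVP in the gas phase, in free energy (harmonic, 1 M), above the complex of the two partners. The blind forecast of 25.0 kcal/mol for the barrier in free energy (harmonic, 1 M) above the complex of the two partners at ωB97M-V/def2-TZVP//B3LYP-D3(BJ)/def2-SVP in the gas phase lies 4.9 kcal/mol over the calculated value.

What goes into bending each partner into shape? The electronic distortion energy of partner A at B3LYP-D3(BJ)/def2-SVP in the gas phase, 15.7 kcal/mol, is larger than that of partner B, 9.9 kcal/mol. In the full balance, the 15.7 kcal/mol of electronic energy to distort partner A, the 9.9 kcal/mol of electronic energy to distort partner B and the electronic interaction energy of -15.6 kcal/mol between them add up to the barrier of 10.0 kcal/mol in electronic energy above the separated molecules at B3LYP-D3(BJ)/def2-SVP in the gas phase.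

And where does the step end? The path closes with a reaction energy of -47.2 kcal/mol at ωB97M-V/def2-TZVP//B3LYP-D3(BJ)/def2-SVP in the gas phase, in free energy (harmonic, 1 M), between the minima at the two ends of the path.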